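Student: What actually happens to the allyl group in this step? `C/C=C/C=C/C(=O)C1=C(O)[C@@]2(C)[C@H]3C(/[C:8]([O:5][CH2:3][CH:4]=[CH2:1])=[CH:9]\C/C=C/C)=C(O)[C@@]4(C)[C@@H]1[C@]1(C)O[C@@]4(O)[C@@]3(C)O[C@@]12O>>C/C=C/C=C/C(=O)C1=C(O)[C@@]2(C)[C@H]3C([C:8](=[O:5])[C@@H:9](C/C=C/C)[CH2:1][CH:4]=[CH2:3])=C(O)[C@@]4(C)[C@@H]1[C@]1(C)O[C@@]4(O)[C@@]3(C)O[C@@]12O`

Tutor: How much does it cost to shift the allyl group from O5 to C9? Begin with the structures. In the reactant, O5 is bonded to C8 and to the methylene carbon C3. C3 is bonded to C4, and a double bond joins C4 to the terminal carbon C1. Another double bond joins C8 to C9. C9 carries one hydrogen and a butenyl side chain. C8 also bears a ring carbon, and that ring carbon has a double bond to a carbon holding a hydroxyl group.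

As drawn, the step is the Claisen rearrangement of an allyl enol ether.

One bond forms and one breaks: C1-C9 forms, and C3-O5 breaks. Four others change with them: C8-C9 becomes a single bond, O5-C8 becomes a double bond, C4-C3 rises to a double bond, and C1-C4 turns into a single bond. In the product, C8 is a carbonyl carbon, and C9 holds the allyl chain, the butenyl chain and a hydrogen.

Now the saddle point. How stretched is the breaking bond there, and how close are C1 and C9? For the breaking bond, the computation finds C3-O5 measuring 1.43 Å in the path's first minimum and C3-O5 measuring 1.89 Å in the transition state. The forming bond shows C1-C9 measuring 2.19 Å at the saddle point and C1-C9 measuring 1.53 Å at the end of the path.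

What do the bond orders say about this same structure? Bond orders are Wiberg values, computed with GFN2-xTB. The saddle point has a bond order of 0.36 for C1-C9 in the transition structure and a bond order of 0.44 for C3-O5. Within the allyl unit, it has a bond order of 1.39 for C4-C3 and a bond order of 1.52 for C1-C4. Around C8, the computed structure carries a bond order of 1.41 for C8-C9 and a bond order of 1.36 for O5-C8.

How high is this saddle point, and where does the step finish?

Energies and coordinates are those of a neural network potential, OrbMol v2.

The scale is gas-phase electronic energy, from the reactant-side minimum, save where noted.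

The computation shows a barrier of 29.5 kcal/mol. The step closes with a reaction energy of -22.0 kcal/mol, between the two end minima. The path began from a single initial conformer. The potential was fitted to ωB97M-V with def2-TZVPD. The energy of the saddle point was lowered by three tenths of a kcal/mol, to agree with DFT on related steps.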